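What did the forecaster have in front of it? Only the drawn structures, the list of bonds that change, the method and the medium. No number of the calculation. I want to retrace its steps, and I commit to each one before I go to the next.

I look at the structures myself. The reactants are `C=[CH:8][C:9]#N` and `N[NH2:2]`. The products are `C=[CH2:8]` and `N#[C:9][NH:2]N`. In the whole: `C=[CH:8][C:9]#N.N[NH2:2]>>C=[CH2:8].N#[C:9][NH:2]N`. Four bonds change. H2-C8 forms. N2-C9 forms. N2-H2 breaks. C8-C9 breaks. The four reacting atoms N2, H2, C8 and C9 make a ring of four at the saddle point. That much anyone can read off.

Now the reasoning toward a barrier. The forecaster reasoned that a four-centre exchange of a sigma bond should cost a great deal of energy. It argued that the cyano group and the hydrogen could not overlap well with both partners at once inside so small a ring. It thought that the lone pair on N2 might begin to bond to C9 before the carbon-carbon bond had gone. The forecaster pictured negative charge building on C8, which it expected H2 to quench as a proton-like hydrogen. It judged that the second amino group should help N2 a bit. It assumed that the vinyl group would be a poor place for negative charge, and that the bond to be cut would be strong.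

Next the geometry. The forecaster expected C8-C9 to be stretched well beyond an ordinary single bond. It expected the new bond H2-C8 to be roughly in the middle of its formation. For the overall position it guessed a central transition state.

Now I turn to the calculation, geometry to begin with. The saddle point shows 1.41 Å for H2-C8 and 1.53 Å for N2-C9 and 1.36 Å for N2-H2 and 1.68 Å for C8-C9 at the transition state.

How far has each bond changed there? A word on the terms: charges are IAO charges and bond orders are Wiberg bond orders in the IAO basis, at B3LYP-D3(BJ)/def2-SVP on the data set's geometries. For the two bonds that form: H2-C8 stands at 41% of its change in bond order at the transition state, and N2-C9 stands at 69% of its change in bond order. For the two bonds that break: N2-H2 stands at 55% of its change in bond order, and C8-C9 stands at 39% of its change in bond order. On the nitrogen-carbon bond and the carbon-carbon bond: at the transition state, N2-C9 is further along than C8-C9. On the two bonds at C8: at the transition state, H2-C8 and C8-C9 are about equally far along. Over the whole ring: on average the four forming and breaking bonds stand at 51% of their change in bond order at the transition state. The calculation also gives a synchronicity of 0.86 at the transition state.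

What about the charges the polar idea asks about? The calculation puts a charge of -0.30 e on C8 at the transition state and a charge of 0.25 e on H2.

Now I need energies. The convention is this: the level is B3LYP-D3/TZVP in the gas phase and the energies are given in electronic energy, unless something else is named; a barrier is counted from the separate reactants, each as the data set optimised it on its own. The energies are the RGD1 data set's own, at B3LYP-D3/TZVP; the set assigned the saddle point to this reaction with a trained classifier and reports no path followed from it at a DFT level; bond orders and charges are ours, at B3LYP-D3(BJ)/def2-SVP on the data set's geometries. The calculation gives an 82.7 kcal/mol barrier in electronic energy at B3LYP-D3/TZVP in the gas phase (above the separate reactants, each as the data set optimised it on its own). Between the two sides it gives a reaction energy of 6.9 kcal/mol in electronic energy at B3LYP-D3/TZVP in the gas phase (between the molecules of the two sides, each as the data set optimised it on its own). For the way back it gives a reverse barrier of 75.8 kcal/mol in electronic energy at B3LYP-D3/TZVP in the gas phase (above the separate products, each as the data set optimised it on its own).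

Now the verdicts, item by item. On the barrier: the blind forecast of 63.0 kcal/mol for the barrier in electronic energy at B3LYP-D3/TZVP in the gas phase (above the separate reactants, each as the data set optimised it on its own) lies 19.7 kcal/mol under the calculated value. On the new bond to hydrogen: the blind forecast of 1.45 Å for H2-C8 at the transition state is 0.04 Å longer than the calculated value and counts as a hit. On the carbon-carbon bond: the forecast of 2.05 Å for C8-C9 is 0.37 Å longer than the calculated value. On the position of the saddle point: the blind forecast that the transition state would be central holds: the transition state is central.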